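The bonds at stake stand in `CC(=O)[C:6]1=[N:7][C@@H:1](C)[CH2:4]1>>CC(=O)[C:6](/[N:7]=[CH:1]/C)=[CH2:4]`: C4-C1, C4-C6, N7-C1 and C6-N7. On the left, C6, N7, C1 and C4 make a ring of four atoms, with a double bond between C6 and N7, an acetyl group on C6 and a methyl group on C1. C4-C1 breaks, and the ring is gone. C4-C6 rises to a double bond. N7-C1 rises to a double bond. C6-N7 drops to a single bond. The step drawn here, read from left to right, is a four-electron ring opening of a 1-azetine. Four bonds change between the two drawn structures, and what has to be known is what that costs.

The saddle point of this step and the minima on both sides were optimised at B3LYP-D3(BJ)/def2-SVP; every other level here is a single point on those geometries. How high is the barrier at each level? How far does each number stand from the one at the geometry's own level? And where does the product lie against the reactant?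

What follows is electronic energy at B3LYP-D3(BJ)/def2-SVP in the gas phase wherever nothing else is named, with each barrier counted from the reactant at its lowest located minimum. Crossing the saddle point takes a 31.1 kcal/mol barrier in electronic energy above the reactant at its lowest located minimum at B3LYP-D3(BJ)/def2-SVP in the gas phase. What do the single points return? The calculation yields a 32.0 kcal/mol barrier in electronic energy above the reactant at its lowest located minimum at B3LYP/6-31G(d)//B3LYP-D3(BJ)/def2-SVP in the gas phase. The next single point brings a 35.3 kcal/mol barrier in electronic energy above the reactant at its lowest located minimum at M06-2X/6-31G(d)//B3LYP-D3(BJ)/def2-SVP in the gas phase. After it comes a 33.5 kcal/mol barrier in electronic energy above the reactant at its lowest located minimum at M06-2X/def2-TZVP//B3LYP-D3(BJ)/def2-SVP in the gas phase. Then stands a 33.9 kcal/mol barrier in electronic energy above the reactant at its lowest located minimum at ωB97M-V/def2-TZVP//B3LYP-D3(BJ)/def2-SVP in the gas phase. The last of the single points returns a 34.9 kcal/mol barrier in electronic energy above the reactant at its lowest located minimum at ωB97X-D/def2-TZVP//B3LYP-D3(BJ)/def2-SVP in the gas phase.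

Now the product. Where does `C=C(/N=C/C)C(C)=O` lie against `CC(=O)C1=N[C@@H](C)C1` at each level? The step has a reaction energy in electronic energy between the separate, relaxed molecules of the two sides at B3LYP-D3(BJ)/def2-SVP in the gas phase that comes to -8.4 kcal/mol. Among the single points, one returns a reaction energy in electronic energy between the separate, relaxed molecules of the two sides at B3LYP/6-31G(d)//B3LYP-D3(BJ)/def2-SVP in the gas phase that comes to -6.7 kcal/mol. Beside it stands a reaction energy in electronic energy between the separate, relaxed molecules of the two sides at M06-2X/6-31G(d)//B3LYP-D3(BJ)/def2-SVP in the gas phase that comes to -4.1 kcal/mol. In the same order follows a reaction energy in electronic energy between the separate, relaxed molecules of the two sides at M06-2X/def2-TZVP//B3LYP-D3(BJ)/def2-SVP in the gas phase that comes to -5.6 kcal/mol. Then comes a reaction energy in electronic energy between the separate, relaxed molecules of the two sides at ωB97M-V/def2-TZVP//B3LYP-D3(BJ)/def2-SVP in the gas phase that comes to -3.8 kcal/mol. The series closes with a reaction energy in electronic energy between the separate, relaxed molecules of the two sides at ωB97X-D/def2-TZVP//B3LYP-D3(BJ)/def2-SVP in the gas phase that comes to -3.3 kcal/mol.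

What separates each barrier from the one at the geometry's own level? Set against B3LYP-D3(BJ)/def2-SVP, B3LYP/6-31G(d)//B3LYP-D3(BJ)/def2-SVP moves the barrier, counted from the reactant at its lowest located minimum, by 0.9 kcal/mol, which counts as about the same, both in electronic energy in the gas phase. In the same order, set against B3LYP-D3(BJ)/def2-SVP, M06-2X/6-31G(d)//B3LYP-D3(BJ)/def2-SVP raises the barrier, counted from the reactant at its lowest located minimum, by 4.2 kcal/mol, both in electronic energy in the gas phase. Next in line, set against B3LYP-D3(BJ)/def2-SVP, M06-2X/def2-TZVP//B3LYP-D3(BJ)/def2-SVP raises the barrier, counted from the reactant at its lowest located minimum, by 2.5 kcal/mol, both in electronic energy in the gas phase. For the following single point, set against B3LYP-D3(BJ)/def2-SVP, ωB97M-V/def2-TZVP//B3LYP-D3(BJ)/def2-SVP raises the barrier, counted from the reactant at its lowest located minimum, by 2.9 kcal/mol, both in electronic energy in the gas phase. Finally, set against B3LYP-D3(BJ)/def2-SVP, ωB97X-D/def2-TZVP//B3LYP-D3(BJ)/def2-SVP raises the barrier, counted from the reactant at its lowest located minimum, by 3.8 kcal/mol, both in electronic energy in the gas phase.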